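`COC(=O)[C:5]#[N+:3][N-:8]C.c1ccc([N:9]=[C:2]=[S:7])cc1`

Take the two bonds that have to be made, C5-S7 and N8-C2, in the reaction `COC(=O)[C:5]#[N+:3][N-:8]C.c1ccc([N:9]=[C:2]=[S:7])cc1>>COC(=O)[c:5]1[n:3][n:8](C)/[c:2](=[N:9]/c2ccccc2)[s:7]1`. As drawn, neither molecule loses an atom or a group, and you can account for every atom on the right. Now read the left side with me. In `C[N-:8][N+:3]#[C:5]C(=O)OC`, C5 carries the ester group and is triply bonded to N3. N3 bears the positive formal charge, and its neighbour N8 bears the negative one along with a methyl group. In `[S:7]=[C:2]=[N:9]c1ccccc1`, C2 stands between S7 and N9, doubly bonded to each, and N9 carries the phenyl ring. What do the new bonds join? They tie C5 and N8, the two ends of the chain of three atoms, to S7 and C2, the neighbours in the other molecule. On the right you find a five-membered ring. Walk round it and you meet C5, N3, N8, C2 and S7, with N9 and its phenyl ring attached to C2 outside the ring. In that ring, S7-C2 drops to a single bond and C5-N3 drops to a double bond. The step drawn here, read from left to right, is a 1,3-dipolar cycloaddition of a nitrile imine to an isothiocyanate.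

The open matters come up along the path, so let us walk it. Two conventions come first. The level here is B3LYP-D3(BJ)/def2-SVP in the gas phase and the kind of energy electronic energy, save where another is named; a barrier is measured from the complex of the two partners. By bond order is meant the Wiberg bond order in the IAO basis, by charge the IAO charge.

Keep your eye on the pairs C5 and S7, and N8 and C2. 1% into the stretch of the path in which the bonds change, the electronic energy at B3LYP-D3(BJ)/def2-SVP in the gas phase stands at 14.7 kcal/mol above the complex of the two partners; C5-S7 is 2.96 Å long (bond order 0.05), N8-C2 is 2.59 Å long (0.07).

Where does the transition state lie? 33% of the stretch of the path in which the bonds change lies before the transition state. And how high does it stand? The calculation finds a barrier in electronic energy above the complex of the two partners at B3LYP-D3(BJ)/def2-SVP in the gas phase that comes to 17.5 kcal/mol. Beside it stands a barrier in electronic energy above the complex of the two partners at ωB97M-V/def2-TZVP//B3LYP-D3(BJ)/def2-SVP in the gas phase that comes to 18.3 kcal/mol. How far have the two forming bonds come at that saddle point? At the transition state the two forming bonds stand, on average, at 19% of their change in bond order; under 40% counts as early and over 60% as late, so it is early; the per cent of the stretch measures something else, the place on the way. Along the path the bonds change in one stage.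

Now return to the pairs you were watching, C5 and S7, and N8 and C2. 74% into the stretch of the path in which the bonds change, the electronic energy at B3LYP-D3(BJ)/def2-SVP in the gas phase stands at 8.4 kcal/mol below the complex of the two partners; C5-S7 is 2.26 Å long (bond order 0.77), N8-C2 is 1.56 Å long (0.90). Note that the point at 74% of that stretch is not the path's end: its energy stands 41.1 kcal/mol above the minimum at the product end of the path. The step has a reaction energy of -49.5 kcal/mol in electronic energy between the minima at the two ends of the path at B3LYP-D3(BJ)/def2-SVP in the gas phase. B3LYP-D3(BJ)/def2-SVP puts this step's reaction energy too high: on the same geometries ωB97M-V/def2-TZVP gives -58.8 kcal/mol.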